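The forecaster saw only the structures, the bonds that change, the level, the medium and what was asked, and no number of the calculation. Partner A is `O=[C:5](O)[OH:9]`, which bears C5 and O9, and partner B is `C=[C:7]=[N:4]C`, which bears N4 and C7. As drawn, C7 is the central carbon of a cumulated chain, doubly bonded to N4 and to a methylene end, and N4 carries a methyl group. C5 carries a doubly bonded oxygen, a hydroxyl group and the hydroxyl oxygen O9. In the product, C5 sits on N4 and O9 sits on C7 as a hydroxyl group. N4-C5 and C7-O9 form, C5-O9 breaks, and N4-C7 drops to a single bond. The reacting atoms C7, N4, C5 and O9 make a ring of four atoms at the transition state.

The forecaster pictured a single motion in which N4 attacked C5 and O9 slid from C5 onto C7. It expected poor orbital alignment in a four-center transition state. It judged that C5 would be a weak electrophile because two hydroxyl oxygens would donate into it. Partner B should offset this through an electrophilic C7 and a good nucleophile in N4. From this balance the forecaster inferred a figure for the barrier. It expected the attack of N4 on C5 to lead the process. N4-C5 should then be advanced at the transition state, and C7-O9 should remain the longer of the two forming bonds. With one bond advanced, one still forming and one partly intact, the forecaster expected a transition state in the middle of the path.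

The optimised saddle point carries a single imaginary frequency of 584i cm-1, and the path runs in one stage. On the new bond from nitrogen to carbon, the optimised structure has an N4-C5 distance of 1.63 Å at the transition state. The forecast of 1.65 Å for N4-C5 came out 0.02 Å too long, which counts as a hit. The new bond to oxygen comes with a C7-O9 distance of 1.92 Å. As for this second contact, the forecast of 1.95 Å for C7-O9 came out 0.03 Å too long, which counts as a hit. The breaking bond goes from a C5-O9 distance of 1.34 Å at the reactant end of the path to a C5-O9 distance of 1.59 Å at the transition state. The two new bonds end at an N4-C5 distance of 1.38 Å at the product end of the path and a C7-O9 distance of 1.35 Å.

Energies come next, and barriers are counted from the separated molecules; unless something else is named they are given in electronic energy, in the gas phase, at ωB97M-V/def2-TZVP//B3LYP-D3(BJ)/def2-SVP. The climb can be split into what each partner pays to reach its transition-state shape and the interaction between the two distorted partners. The 48.3 kcal/mol of electronic energy to distort partner A, the 13.0 kcal/mol of electronic energy to distort partner B and the electronic interaction energy of -15.5 kcal/mol between them add up to the barrier of 45.8 kcal/mol in electronic energy above the separated molecules at B3LYP-D3(BJ)/def2-SVP in the gas phase. The electronic distortion energy of partner B at B3LYP-D3(BJ)/def2-SVP in the gas phase, 13.0 kcal/mol, is smaller than that of partner A, 48.3 kcal/mol. The step stands at a barrier of 49.4 kcal/mol in electronic energy above the separated molecules at ωB97M-V/def2-TZVP//B3LYP-D3(BJ)/def2-SVP in the gas phase. The blind forecast of 36.0 kcal/mol for the barrier in electronic energy above the separated molecules at ωB97M-V/def2-TZVP//B3LYP-D3(BJ)/def2-SVP in the gas phase came out 13.4 kcal/mol too low.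

What remains is the look of the transition state, where bond orders are Wiberg bond orders in the IAO basis and charges are IAO charges, at B3LYP-D3(BJ)/def2-SVP. Between the partners, partner B has given up 0.25 e of charge at the transition state, and partner A has taken up 0.25 e of charge at the transition state. In the motion across the saddle point, of the stretching of the three forming and breaking bonds in the imaginary mode, C7-O9 makes up 60%. Along the path C5-O9 and C7-O9 change together. The ring bonds carry a bond order of 0.63 for N4-C5 at the transition state, a bond order of 0.36 for C7-O9 and a bond order of 0.63 for C5-O9, and the bond between nitrogen and the central carbon has a bond order of 1.57 for N4-C7. N4-C5 has covered 56% of the way to its product bond order, and C7-O9 has covered 34% of the way to its product bond order. Meanwhile, C5-O9 has covered 41% of the way to its product bond order. N4-C5 is further along than C7-O9 at the transition state. The three forming and breaking bonds have made 44% of their change in bond order on average at the transition state, with a synchronicity of 0.86 at the transition state. The blind forecast that the transition state would be central holds: the transition state is central.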